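`O=C[C:8]#[N+:5][S-:1].COC(=O)[C:9]#[C:6]c1ccccc1`

Reading it off as drawn. A formyl group sits on C8 of `O=C[C:8]#[N+:5][S-:1]`, and that group is the only substituent of the molecule. C8 has a triple bond to N5, N5 carries the formal plus charge and is bonded to S1, and S1 carries the formal minus charge and stands at the end of the chain. So the two ends of this three-atom chain are C8 and S1, with N5 in the middle; N5 and S1 bear no groups at all.

The other molecule, `COC(=O)[C:9]#[C:6]c1ccccc1`, is an alkyne with a group on each end and no hydrogen on either alkyne carbon. C9 carries a methyl ester, attached through the ester's carbonyl carbon. C6 carries a phenyl ring. That puts a group directly on three of the four carbon and sulfur termini: formyl on C8, phenyl on C6, ester on C9.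

The chain adds across the two alkyne carbons. C8-C6 forms, joining the formyl-bearing carbon to the phenyl-bearing carbon, and S1-C9 forms, joining sulfur to the ester-bearing carbon. C8-N5 and C6-C9, both triple as drawn, end up as ring bonds.

The product is `COC(=O)[c:9]1[s:1][n:5][c:8](C=O)[c:6]1-c1ccccc1`, a five-membered ring, an isothiazole, and all the atoms of both molecules stay in it. Going round the ring: S1, N5, C8, C6, C9, then back to S1. The formyl group stays on C8, next to N5. The phenyl ring stays on C6, between C8 and C9. The methyl ester stays on C9, next to S1. Every ring carbon carries a group.

This reaction's class has a card, which rests on 39 reactions of our own computing; each is, as drawn, a 1,3-dipolar cycloaddition of a nitrile sulfide to an alkyne, and has a path that joins its two ends; all of them pair a nitrile sulfide with an internal alkyne, and vary in the group on the nitrile sulfide's carbon and in the group on the beta carbon of the alkynoate. At ωB97M-V/def2-TZVP//B3LYP-D3(BJ)/def2-SVP in the gas phase, all energies are electronic; a barrier counts from the separated molecules. Eight of ten barriers of the card lie between 2.6 kcal/mol and 9.3 kcal/mol; the median is 5.6 kcal/mol. The card's test on itself: each member is left out in turn and given the median of the others; the mean absolute error is 2.5 kcal/mol, and 44% of the estimates lie within two kcal/mol. The card's estimate for this reaction, made without it, comes to 5.5 kcal/mol. The calculation gives a barrier of 9.5 kcal/mol. Against the card's middle eight tenths this barrier lies over the span's upper end. At 4.0 kcal/mol too low, the estimate's miss is larger than the card's mean error of 2.5 kcal/mol. At the saddle point, C8-C6 measures 2.30 Å to 2.51 Å in eight of ten of the card's reactions, 2.41 Å by the card's estimate and 2.46 Å in the calculation; S1-C9 measures 2.61 Å to 2.88 Å in eight of ten of the card's reactions, 2.71 Å by the card's estimate and 2.57 Å in the calculation. As judged by how far its bonds have changed, the saddle point is early.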